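The bonds to be made and broken are read from the reaction as drawn, `F[C:5][F:4].COC(=O)O[C:6]#[C:9]C(F)(F)F>>COC(=O)O[C:6]1=[C:9](C(F)(F)F)[C@:5]1(F)[F:4]`. As drawn, from left to right, this step is an addition of a singlet carbene to an alkyne (a cyclopropene forms). Two bonds form, C5-C6 and C5-C9, both at the same atom, C5, and no drawn bond breaks. In `F[C:5][F:4]`, C5 is a divalent carbon that carries two fluorine atoms, one of them F4, and has no bond to any other carbon. The second molecule, `COC(=O)O[C:6]#[C:9]C(F)(F)F`, is an alkyne whose triple bond joins C6 and C9. C6 bears a methyl carbonate group, attached through one of the singly bonded oxygen atoms of the carbonate, and C9 bears a trifluoromethyl group. In the product, `COC(=O)O[C:6]1=[C:9](C(F)(F)F)[C:5]1(F)[F:4]`, the atoms C5, C6 and C9 make up a three-membered ring. C6-C9 is a double bond in that ring, where the alkyne has a triple bond. C5 has four single bonds in the product: to C6, to C9 and to its two fluorine atoms. C6 and C9 each have three bonded neighbours in the product, where each has two in the alkyne. The zero of every barrier is the separated molecules; the barriers told here are electronic energies, all at B3LYP-D3(BJ)/def2-SVP; every structure stays as optimised in the gas phase; a solvent model changes the energy alone. For this step a barrier of 2.7 kcal/mol in the gas phase stands beside one of 3.6 kcal/mol in a conductor-like polarizable continuum model of toluene: a change of +0.9 kcal/mol. In the class as counted, 101 steps, this change of medium moves the barrier by +0.7 kcal/mol in the median; +0.5 kcal/mol to +1.0 kcal/mol covers eight of ten steps; this step is one of the counted; it lies within that span. As for a further step of this class, the barrier in the conductor-like model of toluene is estimated as the one in the gas phase plus 0.7 kcal/mol, in most cases within 0.3 kcal/mol (so far does the span reach from its median); the margin speaks of the shift alone and leaves open whether the continuum model is right. Carried out on this step, the rule gives 2.7 kcal/mol plus 0.7 kcal/mol, that is 3.4 kcal/mol; the barrier computed in the conductor-like model of toluene is 3.6 kcal/mol, a distance of 0.2 kcal/mol, inside the margin; the barrier in the gas phase, left as it is, lies 0.9 kcal/mol from the value computed in the conductor-like model of toluene.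

How often such an estimate holds was counted on some computed cases of the class; for further cases it may hold less often.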